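`Fc1ccccc1C[S@@H+:4][SiH2-:8]>>Fc1ccccc1C[S:4][SiH3:8]`

`Fc1ccc(C[S@H+:4][SiH2-:8])cc1>>Fc1ccc(C[S:4][SiH3:8])cc1`

The pair shown is made of two reactions of a single class: each time, from left to right as drawn, a shift of a hydrogen from sulfur to silicon in the Lewis adduct of a silylene with a single thiol molecule, the second half of the insertion into the S-H bond, computed in the gas phase.

Both reactions share the same reacting atoms, S4, Si8 and H4, and the same methylene carbon joining S4 to a fluorinated benzene ring. On the left-hand side of the 2-fluorophenyl member and of the 4-fluorophenyl member stands the adduct: S4 is bonded to the methylene carbon, to H4 and to Si8, and bears a formal positive charge, while Si8 bears two hydrogens and a formal negative charge. On the right-hand side stands a neutral molecule: S4 is bonded to the methylene carbon and to Si8 alone, and Si8 bears three hydrogens, the former H4 among them. The right-hand side has the new Si8-H4 bond, the S4-H4 bond is lost, and both formal charges are gone. The one change between the members is the place of the fluorine atom on the ring. In the 2-fluorophenyl member it stands on the ring carbon next to the one bearing the methylene carbon; in the 4-fluorophenyl member it stands on the ring carbon opposite that one. On both sides, the fluorine lies off the reacting atoms and their neighbours: four bonds from S4 in the 2-fluorophenyl member, six bonds from S4 in the 4-fluorophenyl member.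

Gas phase and electronic energy are common to the four reaction energies; right-hand side less left-hand side, taken between the reactant and the product, each at its lowest located minimum: that is either member's reaction energy; reactants and products keep the structures optimised at B3LYP-D3(BJ)/def2-SVP, at whichever level their energy is computed; lower means further towards the negative; at 1.0 kcal/mol or less apart, two reaction energies are too close to call. The 2-fluorophenyl member has a reaction energy of -43.0 kcal/mol at B3LYP-D3(BJ)/def2-SVP, the 4-fluorophenyl member one of -43.7 kcal/mol; with a difference of 0.7 kcal/mol no lower member is named. For the reaction energy at ωB97M-V/def2-TZVP the calculation returns -44.4 kcal/mol for the 2-fluorophenyl member and -45.6 kcal/mol for the 4-fluorophenyl member; the 4-fluorophenyl member's reaction energy is the lower of the two, by 1.2 kcal/mol. The difference, the 4-fluorophenyl member's reaction energy less the 2-fluorophenyl member's, is what a formal exchange would cost or give: the 4-fluorophenyl member's reaction forwards together with the 2-fluorophenyl member's backwards. On going from B3LYP-D3(BJ)/def2-SVP to ωB97M-V/def2-TZVP the reaction energy of the 2-fluorophenyl member shifts by -1.4 kcal/mol, the one of the 4-fluorophenyl member by -1.9 kcal/mol; the difference between the two changes by 0.5 kcal/mol, from -0.7 kcal/mol to -1.2 kcal/mol. In this class, where 123 pairs of 117 reactions are counted, this change of level shifts a reaction energy by 1.4 kcal/mol and the difference within a pair by 0.4 kcal/mol, median sizes; in eight pairs out of ten the difference changes by at most 0.7 kcal/mol; ranking is possible at B3LYP-D3(BJ)/def2-SVP for 60 pairs: at ωB97M-V/def2-TZVP the ranking comes out the same in 49, opposite in none, too close to call in 11; this pair is one of the pairs counted for the class. Looking ahead to the next pair of this class, the difference at ωB97M-V/def2-TZVP can be put equal to the one at B3LYP-D3(BJ)/def2-SVP, a rule that is off by 0.7 kcal/mol or less eight times out of ten; of the 60 ranked pairs the ranking survives in 49; single reaction energies are shifted at least twice as much, 1.4 kcal/mol against 0.4 kcal/mol in the median; the accuracy of either level is not what these counts test. This pair's own difference changes by 0.5 kcal/mol between the two settings, within the rule's 0.7 kcal/mol; and a ranking is possible at ωB97M-V/def2-TZVP (the 4-fluorophenyl member lower) but not at B3LYP-D3(BJ)/def2-SVP.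

How often such an estimate holds was counted on some computed cases of the class; for further cases it may hold less often.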